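For the step `[BH3-:3][NH3+:4].C/[N:5]=[CH:1]/c1ccco1>>[BH2:3][NH2:4].C[NH:5][CH2:1]c1ccco1`, which bonds change, and how does its barrier stand among those of its class?

As drawn, from left to right, this step is a transfer of two hydrogens from an amine borane to an imine.

H4-N5 and H3-C1 form, and H4-N4 and B3-H3 break. C1-N5 drops to a single bond. In the amine borane, B3 bears three hydrogens, H3 among them, and a formal negative charge; N4 bears three hydrogens, H4 among them, and a formal positive charge. H4 passes from N4 to N5, and H3 passes from B3 to C1. In the imine, N5 carries a methyl group, and C1 carries one hydrogen and a furan ring, attached through the ring carbon next to the ring oxygen. One product is the aminoborane, in which B3 and N4 each bear two hydrogens and neither atom has a formal charge. The other is a secondary amine: N5 bears the methyl group, the former H4 and C1, and C1 is a methylene carbon between N5 and the furan ring.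

Barriers are told in electronic energy, at B3LYP-D3(BJ)/def2-SVP; nothing was optimised in a solvent model: the gas-phase geometries are kept, and the energy in such a model is computed on them as they are; every barrier is taken from the separated molecules. The barrier of this step is 6.7 kcal/mol in the gas phase, 15.8 kcal/mol in a conductor-like polarizable continuum model of acetonitrile; that makes a shift of +9.1 kcal/mol. Looking at all 117 counted steps of this class, the shift of the barrier has +9.4 kcal/mol as its median and +6.9 kcal/mol to +11.1 kcal/mol as the span of eight in ten; this step belongs to those counted and lies within that span. For a further step that belongs to this class, to get the barrier in the conductor-like model of acetonitrile, add 9.4 kcal/mol to the one in the gas phase, plus or minus 2.5 kcal/mol, the farthest that the span runs from its median; the margin tells how well the one medium's barrier can stand in for the other's, nothing on the continuum model's accuracy. Worked through for this step, 6.7 kcal/mol plus 9.4 kcal/mol equals 16.1 kcal/mol, while the conductor-like model of acetonitrile gives 15.8 kcal/mol; the two lie 0.3 kcal/mol apart, inside the margin; had nothing been added, 9.1 kcal/mol would lie between the two. This step's gas-phase barrier is better taken from ωB97M-V/def2-TZVP, which on the same geometries gives 13.8 kcal/mol.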